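On the board we have `C/[N+:3]([CH2-:2])=[CH:8]\[C:6](C)=O.c1coc([C:9]#[CH:7])n1>>C[N:3]1[CH2:2][CH:7]=[C:9](c2ncco2)[C@H:8]1[C:6](C)=O`. We read the left partner atom by atom. N3 carries a methyl group and the positive charge. C2 is a methylene end bonded to N3, and it carries the negative charge. C8 is joined to N3 by a double bond, and it bears one hydrogen and an acetyl group, whose carbonyl carbon is C6. The right partner is a terminal alkyne: C7 carries the hydrogen, and C9 carries the oxazole ring, attached at the ring carbon that stands between its oxygen and its nitrogen.

The labels on the right-hand side tell us how the atoms join up. Two bonds form, C8-C9 and C2-C7. The atoms C2, N3, C8, C9 and C7 then lie in a ring. In the drawn product, C9-C7 is a double bond, where the alkyne shows a triple bond, and N3-C8 is a single bond, where the left partner shows a double bond. The acetyl group stays on C8, the oxazole ring stays on C9, and the methyl group stays on N3.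

As drawn, from left to right, this step is a 1,3-dipolar cycloaddition of an azomethine ylide to an alkyne.

The drawing leaves the energy profile open, and also the order of events at the two new bonds. A note for the board: unless something else is named, barriers are counted from the complex of the two partners and given in electronic energy, in the gas phase, at B3LYP-D3(BJ)/def2-SVP. Bond orders are Wiberg bond orders in the IAO basis.

We walk the path from the reactant end. Our eyes go to C8-C9 and C2-C7, and the point at 2% of the stretch of the path in which the bonds change has an electronic energy at B3LYP-D3(BJ)/def2-SVP in the gas phase of 3.5 kcal/mol above the complex of the two partners, with 2.89 Å for C8-C9 (bond order 0.05), 2.67 Å for C2-C7 (0.08).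

How high does the transition state stand? In the calculation it stands at a 5.9 kcal/mol barrier in electronic energy above the complex of the two partners at B3LYP-D3(BJ)/def2-SVP in the gas phase. Right beside it we place a 7.6 kcal/mol barrier in electronic energy above the complex of the two partners at ωB97M-V/def2-TZVP//B3LYP-D3(BJ)/def2-SVP in the gas phase.

Where does the transition state lie on the way? 23% of the stretch of the path in which the bonds change lies before the transition state. And how far have the bond changes come there? Judged by how far the bond changes have come at the transition state, 20% on average (under 40% early, over 60% late), the transition state is early; the per cent of the stretch says where it lies on the way, which is another measure.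

Now we take the two new bonds in turn. Do C2-C7 and C8-C9 change together or one after the other? Along the path C2-C7 changes before C8-C9. At what place in the stretch does each bond reach the midpoint of its change? C2-C7 has made half of its change by 34% of the stretch of the path in which the bonds change, and C8-C9 has made half of its change by 65% of that stretch. Along the path the bonds change in one stage.

We return to C8-C9 and C2-C7 at a second point, and the point at 75% of the stretch of the path in which the bonds change has an electronic energy at B3LYP-D3(BJ)/def2-SVP in the gas phase of 26.5 kcal/mol below the complex of the two partners, with 2.02 Å for C8-C9 (bond order 0.64), 1.55 Å for C2-C7 (0.96). The path goes on beyond the point at 75% of that stretch: the energy there is still 38.4 kcal/mol above the minimum at the product end of the path. The calculation finds a -64.9 kcal/mol reaction energy in electronic energy between the minima at the two ends of the path at B3LYP-D3(BJ)/def2-SVP in the gas phase.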